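Begin at the reactant end of the path, with every bond still as drawn: `COB(OC)[C@H]1[C@H](C)[C@@H:6]2[N:2]=[N:3][C@@:7]1(C)[N:9]=[N:1]2>>COB(OC)[C@H]1[C@H](C)[CH:6]=[N:2][N:3]=[C:7]1C.[N:1]#[N:9]`. As drawn, from left to right, this step is a retro-Diels-Alder loss of dinitrogen from the bicyclic adduct of an azine and an alkene.

The reactant, `COB(OC)[C@H]1[C@H](C)[C@@H:6]2[N:2]=[N:3][C@@:7]1(C)[N:9]=[N:1]2`, is a bicycle of eight ring atoms with C6 and C7 as its two bridgeheads. Three bridges of two atoms each run between these carbons. One bridge is the nitrogen pair N2 and N3, joined by a double bond, with N2 on C6 and N3 on C7. The second is the nitrogen pair N1 and N9, also joined by a double bond, with N1 on C6 and N9 on C7. The third consists of two saturated carbons that carry no labels. Any two bridges close a six-membered ring, so the drawing holds three such rings.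

The substituents make the two bridgeheads unlike. C6 carries a hydrogen atom and C7 a methyl group. The saturated carbon bonded to C7 bears a hydrogen atom and a boron atom with two methoxy groups. The saturated carbon bonded to C6 bears a hydrogen atom and a methyl group. The four nitrogen atoms carry no substituents.

Two bonds break: C7-N9 and N1-C6. These are the two links that tie one nitrogen pair to the bridgeheads, so N1 and N9 leave as a single molecule, `[N:1]#[N:9]`. The bond N9-N1, drawn double in the reactant, is triple in that product. In the bridge that stays, N2-N3 drops to a single bond, while C7-N3 and C6-N2 each rise to a double bond.

Each bridgehead goes from four neighbours to three. C6 keeps its hydrogen atom, and C7 keeps its methyl group. The other product, `COB(OC)[C@@H]1[C:7](C)=[N:3][N:2]=[CH:6][C@H]1C`, has one six-membered ring of four carbons and two nitrogens, and the chain C6, N2, N3, C7 runs through it. The drawing changes no bond to boron, and the two saturated carbons remain bonded to each other with their groups in place.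

At B3LYP-D3(BJ)/def2-SVP in the gas phase: electronic energies, counted from the minimum at the reactant end of the path; a bond's progress is the share made of its change in Wiberg bond order between the path's two ends. The step has a barrier of 10.6 kcal/mol and a reaction energy of -36.1 kcal/mol. The saddle point has C7-N9 at 1.84 Å (bond order 0.53) and N1-C6 at 1.80 Å (bond order 0.57). On the mean the two breaking bonds have come 43% of their way at the saddle point; the 376 steps of its class computed alike show a median of 39%, eight of ten between 36% and 42%: this step lies at the upper edge of that span, within a point of its end. These steps split at their median reaction energy, -35.3 kcal/mol: the more downhill half has its saddle points at a median of 38%, the other half at 39%: within a point of each other: in this class the two halves do not part; this step is of the more downhill half. Three classes computed alike, in the order of their median reaction energies, each with that median and with the median of how far the bonds have come at its saddle points: this step's class, 376 steps: -35.3 kcal/mol, 39%; a 1,3-dipolar cycloaddition of an azide to an alkene, 507 steps: -20.3 kcal/mol, 35%; an azide-tetrazole ring closure, 421 steps: +1.0 kcal/mol, 36%. In this step's class the bonds have come within 3 points of the class's median in eight of ten or more of the steps: so much to allow for on a next step of the class. At the more reliable ωB97M-V/def2-TZVP the median reaction energy for the azide-tetrazole ring closure would be about -5 kcal/mol in place of +1.0 kcal/mol, so over half of the steps counted for it are downhill, not uphill.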